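`CCOC(=O)[C:9]#[N+:3][O-:8].N#C[C:1]#[C:5]C#N`

An ester group sits on C9 of the one reactant and a cyano group on each of C1 and C5 of the other: `CCOC(=O)[C:9]#[N+:3][O-:8].N#C[C:1]#[C:5]C#N>>CCOC(=O)[c:9]1[n:3][o:8][c:5](C#N)[c:1]1C#N`. In the ester-bearing molecule C9 is triple-bonded to N3, and N3, with its positive formal charge, bears O8, with its negative one. In the other molecule C1 and C5 share a triple bond, and the two ends of that bond carry the same group. Across the arrow two bonds form, C9-C1 and O8-C5, and they close a ring through C9, N3, O8, C5 and C1; the ester group stays on C9, and the cyano groups stay on C1 and C5.

As drawn, from left to right, this step is a 1,3-dipolar cycloaddition of a nitrile oxide to an alkyne.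

The saddle point and the minima on both sides were optimised at B3LYP-D3(BJ)/def2-SVP, and every other level in this discussion is a single point on those geometries. Two questions stay open. How high is the barrier to making C9-C1 and O8-C5, and how far does its value differ from level to level? How far apart do the two sides of the reaction lie at each level? What this case can offer is the size of each difference, for these levels and this one saddle point.

The setting, unless another is named: electronic energy, B3LYP-D3(BJ)/def2-SVP, the gas phase, with a barrier measured from the separated molecules.

The opening single-point level shares its density functional with the geometry's own level and carries a different basis set. For this pair, with B3LYP-D3(BJ)/def2-SVP as the reference, B3LYP-D3(BJ)/6-31G(d)//B3LYP-D3(BJ)/def2-SVP gives a barrier, counted from the separated molecules, that is 1.5 kcal/mol lower, in electronic energy in the gas phase. Each of the next two levels differs from the reference in functional and in basis set. For the opening one of these, with B3LYP-D3(BJ)/def2-SVP as the reference, M06-2X/def2-TZVP//B3LYP-D3(BJ)/def2-SVP gives a barrier, counted from the separated molecules, that is 6.8 kcal/mol higher, in electronic energy in the gas phase. For the remaining one, with B3LYP-D3(BJ)/def2-SVP as the reference, ωB97X-D/6-311+G(d,p)//B3LYP-D3(BJ)/def2-SVP gives a barrier, counted from the separated molecules, that is 5.2 kcal/mol higher, in electronic energy in the gas phase.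

What are the barriers themselves? For the addition of `CCOC(=O)C#[N+][O-]` to `N#CC#CC#N`, keeping the structures of the saddle point and of the minima on both sides as B3LYP-D3(BJ)/def2-SVP gave them, the barrier in electronic energy above the separated molecules in the gas phase is 8.9 kcal/mol at B3LYP-D3(BJ)/def2-SVP, 7.4 kcal/mol at B3LYP-D3(BJ)/6-31G(d), 15.7 kcal/mol at M06-2X/def2-TZVP and 14.1 kcal/mol at ωB97X-D/6-311+G(d,p).

The second question concerns the product `CCOC(=O)c1noc(C#N)c1C#N` and its distance from the two reactants. The calculation arrives at a reaction energy of -73.6 kcal/mol in electronic energy between the separate, relaxed molecules of the two sides at B3LYP-D3(BJ)/def2-SVP in the gas phase. The opening single point gives a reaction energy of -77.2 kcal/mol in electronic energy between the separate, relaxed molecules of the two sides at B3LYP-D3(BJ)/6-31G(d)//B3LYP-D3(BJ)/def2-SVP in the gas phase. Next in the same order stands a reaction energy of -77.4 kcal/mol in electronic energy between the separate, relaxed molecules of the two sides at M06-2X/def2-TZVP//B3LYP-D3(BJ)/def2-SVP in the gas phase. The series closes with a reaction energy of -78.0 kcal/mol in electronic energy between the separate, relaxed molecules of the two sides at ωB97X-D/6-311+G(d,p)//B3LYP-D3(BJ)/def2-SVP in the gas phase.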